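The question is what barrier and what reaction energy three levels of theory give for the step `CO[C:6](/[CH:5]=[CH:1]/CCC[CH:9]=[CH2:4])=[CH2:2]>>CO[C:6]1=[CH:5][C@H:1]2CCC[C@H:9]2[CH2:4][CH2:2]1`, on one set of structures.

Two carbon-carbon bonds have to be made, C1-C9 and C2-C4, and the drawing breaks none outright. C9-C4 drops to a single bond, as do C1-C5 and C6-C2, while C5-C6 rises to a double bond. C1 and C9 are joined by a chain of three methylene groups, so C1-C9 closes a five-membered ring. C2-C4 joins the two methylene ends and closes the six-membered ring of C1, C5, C6, C2, C4 and C9, with the methoxy group on C6. The step drawn here, read from left to right, is an intramolecular Diels-Alder reaction.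

The saddle point and the minima on both sides were optimised at B3LYP-D3(BJ)/def2-SVP, and the ring fusion at the saddle point is cis. Two questions are open. How high does the saddle point stand above the reactant? What do the other levels give on those same structures?

Energies are given in electronic energy at B3LYP-D3(BJ)/def2-SVP in the gas phase and a barrier is counted from the reactant at its lowest located minimum, unless something else is named. The calculation arrives at a barrier that comes to 26.4 kcal/mol above the reactant at its lowest located minimum, in electronic energy at B3LYP-D3(BJ)/def2-SVP in the gas phase. The step as a whole carries a reaction energy that comes to -34.5 kcal/mol between the reactant and the product, each at its lowest located minimum, in electronic energy at B3LYP-D3(BJ)/def2-SVP in the gas phase.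

The next level keeps the basis set of the optimisation and changes the functional. A single point on the same structures yields a barrier that comes to 24.0 kcal/mol above the reactant at its lowest located minimum, in electronic energy at PBE0-D3(BJ)/def2-SVP//B3LYP-D3(BJ)/def2-SVP in the gas phase. For the whole step it yields a reaction energy that comes to -45.0 kcal/mol between the reactant and the product, each at its lowest located minimum, in electronic energy at PBE0-D3(BJ)/def2-SVP//B3LYP-D3(BJ)/def2-SVP in the gas phase. Set against B3LYP-D3(BJ)/def2-SVP, PBE0-D3(BJ)/def2-SVP//B3LYP-D3(BJ)/def2-SVP lowers the barrier, counted from the reactant at its lowest located minimum, by 2.4 kcal/mol; both barriers are in electronic energy in the gas phase.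

The remaining level changes functional and basis set alike. Its single point on these structures comes to a barrier that comes to 32.8 kcal/mol above the reactant at its lowest located minimum, in electronic energy at ωB97X-D/def2-TZVP//B3LYP-D3(BJ)/def2-SVP in the gas phase. The whole step then stands at a reaction energy that comes to -37.0 kcal/mol between the reactant and the product, each at its lowest located minimum, in electronic energy at ωB97X-D/def2-TZVP//B3LYP-D3(BJ)/def2-SVP in the gas phase. Set against B3LYP-D3(BJ)/def2-SVP, ωB97X-D/def2-TZVP//B3LYP-D3(BJ)/def2-SVP raises the barrier, counted from the reactant at its lowest located minimum, by 6.4 kcal/mol; both barriers are in electronic energy in the gas phase.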